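`CCC[C@:8]1(c2ccccc2)[CH2:9][C:1](=O)[O:2]1`

In the reactant, C8 bears a phenyl ring and a propyl chain. It is also bonded to the ring oxygen O2 and to the ring methylene C9. C1 is the carbonyl carbon, bonded to both C9 and O2. The lactone ring of the reactant has four members. The reaction as drawn is `CCC[C@:8]1(c2ccccc2)[CH2:9][C:1](=O)[O:2]1>>CCC[C:8](c1ccccc1)=[O:2].O=[C:1]=[CH2:9]`. Two bonds break, C9-C8 and O2-C1. On the product side, C8-O2 rises to a double bond in the ketone, and C9-C1 rises to a double bond in the ketene. The step drawn here, read from left to right, is a [2+2] cycloreversion of a beta-lactone to a ketene and a carbonyl compound.

The forecaster reasoned that C8 would take on cationic character as C9-C8 stretched and that the phenyl ring would stabilise it. It reasoned that two strong sigma bonds would still have to break partly before the new pi bonds were well formed. It expected the poor pi bonds of ketene to add to that cost. For the overall energy, the forecaster thought that opening the small ring and forming a conjugated aryl ketone would repay part of the price of trading two sigma bonds for two pi bonds. It expected ketene to be a poor product, and it concluded that the fragmentation would be uphill in electronic energy.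

For the energies that now enter, the level is ωB97M-V/def2-TZVP//B3LYP-D3(BJ)/def2-SVP in the gas phase and the energies are given in electronic energy, unless something else is named; a barrier is counted from the reactant at its lowest located minimum. The calculation assigns this step a barrier of 54.5 kcal/mol in electronic energy above the reactant at its lowest located minimum at ωB97M-V/def2-TZVP//B3LYP-D3(BJ)/def2-SVP in the gas phase. The blind forecast of 47.0 kcal/mol for the barrier in electronic energy above the reactant at its lowest located minimum at ωB97M-V/def2-TZVP//B3LYP-D3(BJ)/def2-SVP in the gas phase came out 7.5 kcal/mol too low.

Turning to the level of theory, with the saddle point and the minima on both sides kept as optimised at B3LYP-D3(BJ)/def2-SVP, the barrier in electronic energy above the reactant at its lowest located minimum in the gas phase comes to 47.4 kcal/mol at B3LYP-D3(BJ)/def2-SVP, 45.1 kcal/mol at B3LYP-D3(BJ)/def2-TZVP, 53.6 kcal/mol at PBE0-D3(BJ)/def2-SVP and 54.5 kcal/mol at ωB97M-V/def2-TZVP. Read against the geometry's own level, in electronic energy in the gas phase, the change from B3LYP-D3(BJ)/def2-SVP to B3LYP-D3(BJ)/def2-TZVP//B3LYP-D3(BJ)/def2-SVP lowers the barrier, counted from the reactant at its lowest located minimum, by 2.3 kcal/mol. For the change of functional, in electronic energy in the gas phase, the change from B3LYP-D3(BJ)/def2-SVP to PBE0-D3(BJ)/def2-SVP//B3LYP-D3(BJ)/def2-SVP raises the barrier, counted from the reactant at its lowest located minimum, by 6.2 kcal/mol.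

The continuum media come last. With acetonitrile, going from the gas phase to a conductor-like polarizable continuum model of acetonitrile at B3LYP-D3(BJ)/def2-SVP, in electronic energy, moves the barrier, counted from the reactant at its lowest located minimum, by 0.5 kcal/mol, which counts as about the same, and going from the gas phase to the SMD (solvation model based on density) continuum model of acetonitrile at B3LYP-D3(BJ)/def2-SVP, in electronic energy, moves the barrier, counted from the reactant at its lowest located minimum, by 0.0 kcal/mol, which counts as about the same. With toluene, going from the gas phase to a conductor-like polarizable continuum model of toluene at B3LYP-D3(BJ)/def2-SVP, in electronic energy, moves the barrier, counted from the reactant at its lowest located minimum, by 0.2 kcal/mol, which counts as about the same, and going from the gas phase to the SMD (solvation model based on density) continuum model of toluene at B3LYP-D3(BJ)/def2-SVP, in electronic energy, moves the barrier, counted from the reactant at its lowest located minimum, by 0.3 kcal/mol, which counts as about the same.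

What remains is where the step leads. The path ends with a reaction energy in electronic energy between the minima at the two ends of the path at ωB97M-V/def2-TZVP//B3LYP-D3(BJ)/def2-SVP in the gas phase that comes to 23.2 kcal/mol. The geometry's own level has a reaction energy in electronic energy between the minima at the two ends of the path at B3LYP-D3(BJ)/def2-SVP in the gas phase that comes to 20.2 kcal/mol. The separated products come with a reaction energy in electronic energy between the separate, relaxed molecules of the two sides at ωB97M-V/def2-TZVP//B3LYP-D3(BJ)/def2-SVP in the gas phase that comes to 27.6 kcal/mol. The blind forecast of 8.0 kcal/mol for the reaction energy in electronic energy between the separate, relaxed molecules of the two sides at ωB97M-V/def2-TZVP//B3LYP-D3(BJ)/def2-SVP in the gas phase came out 19.6 kcal/mol too low.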